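How much do two kinds of calculation differ on the barrier of this step, and what do I allow for on the next step of its class?

Begin with what the drawing shows at the reacting atoms: `CNC(C)(C)[NH:9][CH:5]=O.C[CH3:6]>>C[CH2:6][CH:5]=O.CNC(C)(C)[NH2:9]`. A carbon-carbon bond forms, a hydrogen-nitrogen bond forms, a carbon-hydrogen bond breaks and a carbon-nitrogen bond breaks: this step and the other members of its class, steps that start from two molecules, taken from a public data set and computed anew, share this pattern of bonds. The class takes in which changing bonds share an atom and leaves out all else in a structure; in size the members go up to 10 non-hydrogen atoms.

The left-hand molecule is a formamide whose nitrogen, N9, bears three things: the formyl carbon C5, one hydrogen, and a carbon that carries two methyl groups and a methylamino group. That neighbouring carbon bears no hydrogen. The nitrogen of the methylamino group holds a methyl group and a hydrogen, stands one carbon away from N9, and has no label in the reaction. C5 holds a doubly bonded oxygen and one hydrogen, and its third bond runs to N9. The partner is ethane. Its reacting carbon, C6, bears a methyl group, two further hydrogens and H6. Neither molecule carries a formal charge, and neither contains a ring.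

Now take the bonds one by one. H6-C6 breaks, and N9-H6 forms. N9-C5 breaks, and C6-C5 forms. At the saddle point the reacting atoms make up a ring of four atoms, running C5, N9, H6, C6. The new C6-C5 bond gives propanal, with the formyl carbon now attached to C6. The new N9-H6 bond leaves N9 as an amino group with two hydrogens, on the carbon that carries the two methyl groups and the methylamino group.

Barriers from the separated molecules, in electronic energy, in the gas phase, on geometries optimised at B3LYP-D3(BJ)/def2-SVP. At M06-2X/def2-TZVP this step's barrier is 82.9 kcal/mol, at ωB97M-V/def2-TZVP 83.3 kcal/mol: a move by +0.4 kcal/mol. The class's own record, 130 steps computed alike: a median move of 0.0 kcal/mol, eight of ten from -0.9 kcal/mol to +0.5 kcal/mol: this step lies inside that span. A small median move, 0.0 kcal/mol: the allowance is what to mind; take the barrier at M06-2X/def2-TZVP of a next step computed alike and add the median of its class; the barrier at ωB97M-V/def2-TZVP should lie within 0.9 kcal/mol of that: of the steps counted, eight of ten or more bear that out. Left as it stands, this step's 82.9 kcal/mol at M06-2X/def2-TZVP lies 0.4 kcal/mol from its barrier at ωB97M-V/def2-TZVP; adding the median gives 82.9 kcal/mol and leaves 0.4 kcal/mol: within the allowance. This step belongs to the 130 steps counted.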